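The bonds to make and break, by their atom labels, come straight off this drawing: `COC(=O)[N-:9][N+:7](C)=[CH2:8].N#CC[CH:6]=[CH2:1]>>COC(=O)[N:9]1[N:7](C)[CH2:8][CH2:1][C@H:6]1CC#N`. As drawn, from left to right, this step is a 1,3-dipolar cycloaddition of an azomethine imine to an alkene. On the left stand two molecules. The dipole is a chain of three atoms, N9, N7 and C8. N9 carries the negative charge and a methoxycarbonyl group. N7 carries the positive charge and a methyl group, and it is double-bonded to C8, a methylene end. The alkene partner is a short nitrile: its methylene end C1 is double-bonded to C6, and C6 carries a cyanomethyl group and one hydrogen. On the right stands one neutral molecule. C8-C1 forms, joining the methylene end of the dipole to the methylene end of the alkene. N9-C6 forms, joining the negatively charged nitrogen to the alkene carbon that bears the cyanomethyl group. C8-N7 drops to a single bond, and C1-C6 drops to a single bond; neither of those atom pairs comes apart. The new ring has five members, two nitrogens and three carbons, in the sequence N9, N7, C8, C1, C6. C6 is drawn as a stereocentre with one defined configuration, and C8 and C1 are ring methylenes. Only the level of the energy changes: the geometries are those of B3LYP-D3(BJ)/def2-SVP; by reaction energy is meant the difference between the separate, relaxed molecules of the two sides; the energies are electronic, in the gas phase. This step's reaction energy is -53.7 kcal/mol at B3LYP-D3(BJ)/def2-SVP and -55.4 kcal/mol at ωB97M-V/def2-TZVP, a shift of -1.7 kcal/mol. Over 238 counted steps of this class, the shift has its median at -1.9 kcal/mol; -2.9 kcal/mol to -0.7 kcal/mol holds eight of ten; this step, one of those counted, lies inside that span. For a further step of this class, the reaction energy at ωB97M-V/def2-TZVP is estimated as the one at B3LYP-D3(BJ)/def2-SVP less 1.9 kcal/mol, usually to within 1.2 kcal/mol, as far as that span reaches from the median; what the margin covers is the shift's spread among the counted steps, not the error of either level. Worked on this step, -53.7 kcal/mol less 1.9 kcal/mol makes -55.6 kcal/mol; at ωB97M-V/def2-TZVP the calculation gives -55.4 kcal/mol, a gap of 0.2 kcal/mol, inside the margin.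

How often such an estimate holds was counted on some computed cases of the class; for further cases it may hold less often.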